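I look at the reactant as drawn: `C[C:5](=[CH2:1])[O:6][CH2:4]/[CH:9]=[CH:3]/c1cccc([N+](=O)[O-])c1`. C5 carries a methyl group. C5 also carries O6 and the methylene end C1. O6 is bonded to the methylene carbon C4. C4 is joined to C9, and C9 is double-bonded to C3. C3 carries a benzene ring with a nitro group in the meta position. That gives me a chain of six atoms, from C1 to C3.

Now I write the whole change: `C[C:5](=[CH2:1])[O:6][CH2:4]/[CH:9]=[CH:3]/c1cccc([N+](=O)[O-])c1>>C[C:5]([CH2:1][C@@H:3](c1cccc([N+](=O)[O-])c1)[CH:9]=[CH2:4])=[O:6]`. C1-C3 forms. O6-C4 breaks. C5-O6 rises to a double bond. C4-C9 rises to a double bond. C1-C5 drops to a single bond. C9-C3 drops to a single bond.

The reacting atoms C1, C5, O6, C4, C9 and C3 form a ring of six atoms at the transition state. Both paths make and break the same bonds. They differ by name: boat and chair. In the boat, the six atoms lie roughly as in the boat form of cyclohexane. In the chair, they lie roughly as in its chair form.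

Before any number, I retell what the forecaster pictured from the structures. The forecaster expected that the chair would have the lower barrier. It reasoned that the chair would keep the partial bonds well aligned and the two partial double bonds apart. It reasoned that the boat would eclipse the ends of the two fragments. It expected repulsion in the boat between the two pi systems and between the methyl group on C5 and the ring on C3. The trans double bond should let the ring sit pseudoequatorial in the chair. In the boat, that ring would have to eclipse the methyl region or fold toward the oxygen-bearing fragment. The forecaster judged that conjugation of the ring would not discriminate much between the two paths. It judged that eclipsing in the boat would set the gap. It expected a penalty somewhat larger than for a bare allyl vinyl ether. The chair barrier should lie clearly below the boat barrier.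

Unless something else is named, barriers are counted from the reactant at its lowest located minimum and given in electronic energy, in the gas phase, at ωB97M-V/def2-TZVP//B3LYP-D3(BJ)/def2-SVP. On the order of the two barriers, the blind forecast that the chair path would have the lower barrier holds: the barrier in electronic energy above the reactant at its lowest located minimum at ωB97M-V/def2-TZVP//B3LYP-D3(BJ)/def2-SVP in the gas phase on the chair path, 33.2 kcal/mol, is lower than that on the boat path, 36.2 kcal/mol. The blind forecast of 5.0 kcal/mol for the gap by which the chair path would lie below the other, both barriers taken in electronic energy above the reactant at its lowest located minimum at ωB97M-V/def2-TZVP//B3LYP-D3(BJ)/def2-SVP in the gas phase, came out 2.0 kcal/mol too large, which counts as a hit.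

I want the gap as a plain number. In the calculation, the barrier in electronic energy above the reactant at its lowest located minimum at ωB97M-V/def2-TZVP//B3LYP-D3(BJ)/def2-SVP in the gas phase of the chair path lies 3.0 kcal/mol below that of the boat path. The chair path is favoured over the boat path, of the paths computed. I check the same pair once more: the barrier in electronic energy above the reactant at its lowest located minimum at B3LYP-D3(BJ)/def2-SVP in the gas phase on the boat path, 30.0 kcal/mol, is higher than that on the chair path, 28.1 kcal/mol.

Both paths start from one structure and end in one structure. The reaction energy in electronic energy between the reactant and the product, each at its lowest located minimum at ωB97M-V/def2-TZVP//B3LYP-D3(BJ)/def2-SVP in the gas phase on the boat path, -17.4 kcal/mol, and that on the chair path, -17.4 kcal/mol, are about the same.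

Now the two saddle points. By bond order is meant the Wiberg bond order in the IAO basis, at B3LYP-D3(BJ)/def2-SVP. The transition state is central in both paths. I start with the boat. Its saddle point has C1-C3 at 2.43 Å and O6-C4 at 2.00 Å at the boat transition state. There, O6-C4 is further along than C1-C3 at the boat transition state. Now the chair. Its saddle point has C1-C3 at 2.36 Å and O6-C4 at 1.96 Å at the chair transition state. At the chair transition state, O6-C4 is further along than C1-C3.

I set the two side by side. On progress, the two paths are about the same in the share of its change in bond order that C1-C3 has made and the share of its change in bond order that O6-C4 has made, all at the transition state. On the breaking bond, O6-C4 at the chair transition state, 1.96 Å, is shorter than that bond at the boat transition state, 2.00 Å. On the forming bond, C1-C3 at the chair transition state, 2.36 Å, is shorter than that bond at the boat transition state, 2.43 Å.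

Does the C1-C3 distance at the transition state go along with the barrier?

In this pair the lower barrier in electronic energy above the reactant at its lowest located minimum at ωB97M-V/def2-TZVP//B3LYP-D3(BJ)/def2-SVP in the gas phase goes with the shorter C1-C3 distance at the transition state.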